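Look at the groups on the reacting atoms in `O=C/[CH:6]=[CH:2]/[CH2:1][N:7]=[N+:5]=[N-:8]>>O=C[C@H:6]([N:8]=[N+:5]=[N-:7])[CH:2]=[CH2:1]`: C1 is a methylene carbon that bears the azide group through N7, C2 is an alkene carbon with one hydrogen, and C6, the other alkene carbon, carries one hydrogen and the aldehyde group. The step drawn here, read from left to right, is a [3,3]-sigmatropic shift of an allylic azide (Winstein rearrangement). So what do you have in `[N-:8]=[N+:5]=[N:7][CH2:1]/[CH:2]=[CH:6]/C=O`? You have a chain of four carbons: the aldehyde carbon, then C6, C2 and C1, with the double bond C2-C6 drawn trans and standing right beside the carbonyl group. And the azide? It is a chain of three nitrogens. N7 is bonded to C1, N5 in the middle carries the formal plus charge, and N8 at the free end carries the formal minus charge. Count along the labels: C1, C2 and C6 make one unit of three atoms, N7, N5 and N8 make another, and the bond from C1 to N7 links the two. Which bonds must change? The new bond N8-C6 forms, and N7-C1 breaks. In the carbon chain, C2-C6 drops to a single bond and C1-C2 rises to a double bond. The azide is drawn with two nitrogen-nitrogen double bonds on both sides of the arrow. What is new in `[CH2:1]=[CH:2][C@H:6](C=O)[N:8]=[N+:5]=[N-:7]`? C6 now bears the azide group through N8, beside its hydrogen and the aldehyde group, and C1 and C2 make up a terminal vinyl group on C6. N7 is now the free end of the azide, with the formal minus charge. C6 holds four different groups, and the product is drawn with that centre defined. In the transition state of this step, the aldehyde's carbonyl group is s-cis to the reacting double bond C2-C6. Gas phase, electronic energies, barriers from the reactant at its lowest located minimum; the geometries come from B3LYP-D3(BJ)/def2-SVP. Between B3LYP/def2-SVP and B3LYP-D3(BJ)/def2-SVP this step's barrier moves by -2.8 kcal/mol: from 30.8 kcal/mol to 28.0 kcal/mol. That move has a median of -2.7 kcal/mol in its class (46 steps computed alike) and runs from -2.9 kcal/mol to -2.3 kcal/mol in eight of ten: this step lies inside that span. For a next step of this class computed alike: add the class's median to the barrier at B3LYP/def2-SVP and allow for 0.4 kcal/mol: in eight of ten or more of these steps the sum lay that near the barrier at B3LYP-D3(BJ)/def2-SVP. For this step the sum is 28.1 kcal/mol and the barrier at B3LYP-D3(BJ)/def2-SVP 28.0 kcal/mol: 0.1 kcal/mol apart, within the allowance; taken as it is, the barrier at B3LYP/def2-SVP misses that at B3LYP-D3(BJ)/def2-SVP by 2.8 kcal/mol; this step is itself among the 46 steps counted.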